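In `COCc1cccc([C:2]#[N+:9][S-:8])c1.Cl[C:3]#[CH:6]>>COCc1cccc(-[c:2]2[n:9][s:8][cH:6][c:3]2Cl)c1` the bonds to make are C2-C3 and S8-C6. Nothing is cut outright: the nitrogen-sulfur link stays, and C2-N9 and C3-C6 are triple bonds in the reactants and ring bonds in the product. It helps to see where each atom ends up. C2 carries the benzene ring with its methoxymethyl group, C3 carries the chlorine and C6 carries the hydrogen. The product ring has five atoms: C2, N9, S8, C6 and C3.

The step drawn here, read from left to right, is a 1,3-dipolar cycloaddition of a nitrile sulfide to an alkyne.

As a synthetic chemist, I want to know what this step costs, and how far that figure differs from one method to the next. The saddle point and the minima on both sides were optimised at B3LYP-D3(BJ)/def2-SVP, and every other level here is a single point on those structures. How high is the barrier at the level that found the saddle point? What do the other two levels give on the same structures? And how far does each of them sit from the starting figure?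

The level is B3LYP-D3(BJ)/def2-SVP in the gas phase and the energies are given in electronic energy, unless something else is named; a barrier is counted from the separated molecules. On that footing, the calculation has a 7.7 kcal/mol barrier in electronic energy above the separated molecules at B3LYP-D3(BJ)/def2-SVP in the gas phase. Keeping the structures as they are, the next level gives a 16.2 kcal/mol barrier in electronic energy above the separated molecules at B3LYP/def2-SVP//B3LYP-D3(BJ)/def2-SVP in the gas phase. The remaining level comes out with a 12.0 kcal/mol barrier in electronic energy above the separated molecules at ωB97M-V/def2-TZVP//B3LYP-D3(BJ)/def2-SVP in the gas phase.

What about the whole change, from the separate starting molecules to the finished ring? The optimisation level gives a reaction energy in electronic energy between the separate, relaxed molecules of the two sides at B3LYP-D3(BJ)/def2-SVP in the gas phase that comes to -84.1 kcal/mol. The next single point has a reaction energy in electronic energy between the separate, relaxed molecules of the two sides at B3LYP/def2-SVP//B3LYP-D3(BJ)/def2-SVP in the gas phase that comes to -75.5 kcal/mol. The last one has a reaction energy in electronic energy between the separate, relaxed molecules of the two sides at ωB97M-V/def2-TZVP//B3LYP-D3(BJ)/def2-SVP in the gas phase that comes to -90.8 kcal/mol.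

Now back to the barrier, for the gap between each single point and the starting figure.

Set against B3LYP-D3(BJ)/def2-SVP, B3LYP/def2-SVP//B3LYP-D3(BJ)/def2-SVP raises the barrier, counted from the separated molecules, by 8.5 kcal/mol, both in electronic energy in the gas phase. That leaves the other single point. Set against B3LYP-D3(BJ)/def2-SVP, ωB97M-V/def2-TZVP//B3LYP-D3(BJ)/def2-SVP raises the barrier, counted from the separated molecules, by 4.3 kcal/mol, both in electronic energy in the gas phase.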